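The forecaster had the two drawn molecules, the drawn product and the list of bonds that change, and nothing more: no geometry, no energy, no charge. To fix names at the start, partner A is `C[Si](C)(C)[CH:1]=[N+:9]=[N-:2]`, which bears C1, N2 and N9, and partner B is `C[C:6]1=[CH:3]C1`, which bears C3 and C6. As drawn, partner A is a chain in which C1 carries a trimethylsilyl group and a hydrogen and is joined to N9, with N2 at the far end. Partner B is a three-membered ring with a double bond, C3-C6, inside it; C6 carries a methyl group and C3 a hydrogen. The whole change reads `C[Si](C)(C)[CH:1]=[N+:9]=[N-:2].C[C:6]1=[CH:3]C1>>C[Si](C)(C)[C@@H:1]1[N:9]=[N:2][C@@:6]2(C)C[C@@H:3]12`. C1-C3 forms and N2-C6 forms, and the reacting atoms make up a ring of five at the transition state. In the drawn product that ring shares the edge C3-C6 with the three-membered ring, which stays in place, and C3-C6 drops to a single bond, as does C1-N9.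

From this the forecaster reasoned toward a barrier. It thought that the double bond locked into the small ring should be eager to react, so that bending its two carbons out of shape should cost less than in an ordinary alkene. The forecaster concluded that the addition should release a great deal of energy. It reasoned that the electronic part of the climb should be low, and that what remained should mostly be the price of bringing two free molecules into one.

On the lengths, the forecaster expected two unequal contacts. It reasoned that the carbon end of partner A should be the attacking end and should find the carbon with the hydrogen easy to reach, so that this contact should be the shorter of the two. The nitrogen end was expected to stay further out, because the forecaster thought the methyl group on its target carbon would stand in the way and the nitrogen-carbon pull would be weaker. Since so much energy was expected to be released, the forecaster judged that the transition state should come early.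

Now to the optimised saddle point, starting with its geometry. On the carbon side it has C1-C3 at 2.30 Å at the transition state, against C1-C3 at 1.52 Å at the product end of the path. On this carbon-carbon contact, the blind forecast of 2.22 Å for C1-C3 at the transition state is 0.08 Å shorter than the calculated value and counts as a hit. The nitrogen side has N2-C6 at 2.32 Å, to be set beside N2-C6 at 1.47 Å at the product end of the path. The blind forecast of 2.58 Å for N2-C6 at the transition state is 0.26 Å longer than the calculated value.

How far has the bonding itself come at that point? One note on terms: the charges are IAO charges and the bond orders are of Wiberg's kind, in the IAO basis, at B3LYP-D3(BJ)/def2-SVP. By that measure C1-C3 stands at 30% of its change in bond order at the transition state, and N2-C6 stands at 24% of its change in bond order. The old double bond of partner B still shows a bond order of 1.57 for C3-C6. The computed path adds that the path runs in one stage. Regarding the place of the saddle point on that path, the blind forecast that the transition state would be early holds: this is an early transition state.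

What does it cost to get there? For the energies, what follows is free energy (harmonic, 1 M) at ωB97X-D/def2-TZVP on geometries from B3LYP-D3(BJ)/def2-SVP in the gas phase wherever nothing else is named, with each barrier counted from the separated molecules. A split of the electronic climb into its parts is available: the 15.1 kcal/mol of electronic energy to distort partner A, the 7.7 kcal/mol of electronic energy to distort partner B and the electronic interaction energy of -14.4 kcal/mol between them add up to the barrier of 8.4 kcal/mol in electronic energy above the separated molecules at B3LYP-D3(BJ)/def2-SVP in the gas phase. The product side is reached with a reaction energy in free energy (harmonic, 1 M) between the separate, relaxed molecules of the two sides at ωB97X-D/def2-TZVP//B3LYP-D3(BJ)/def2-SVP in the gas phase that comes to -37.5 kcal/mol. The climb itself depends on the method chosen, and the calculation comes out with a 23.5 kcal/mol barrier in free energy (harmonic, 1 M) above the separated molecules at B3LYP-D3(BJ)/def2-TZVP//B3LYP-D3(BJ)/def2-SVP in the gas phase. Another functional gives a 25.0 kcal/mol barrier in free energy (harmonic, 1 M) above the separated molecules at ωB97M-V/def2-TZVP//B3LYP-D3(BJ)/def2-SVP in the gas phase. The reference method of this account yields a 27.0 kcal/mol barrier in free energy (harmonic, 1 M) above the separated molecules at ωB97X-D/def2-TZVP//B3LYP-D3(BJ)/def2-SVP in the gas phase. Set against that figure, the blind forecast of 19.0 kcal/mol for the barrier in free energy (harmonic, 1 M) above the separated molecules at ωB97X-D/def2-TZVP//B3LYP-D3(BJ)/def2-SVP in the gas phase lies 8.0 kcal/mol under the calculated value.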